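The azimine `C/[N:3]=[N+:7](\C)[N-:1]C(C)=O` is a chain of three nitrogen atoms with N7 in the middle. N1, at one end, carries the acetyl group and a formal negative charge; N7 carries a methyl group and a formal positive charge; N3, at the other end, carries a methyl group and is joined to N7 by a double bond. The carbonyl carbon of the acetyl group is bonded directly to N1. The alkyne `[CH:8]#[C:6]Br` has two different ends: C6 carries the bromine atom and C8 carries the hydrogen atom. The labelled reaction is `CC(=O)[N-:1]/[N+:7](C)=[N:3]/C.Br[C:6]#[CH:8]>>CC(=O)[N:1]1[N:7](C)[N:3](C)[CH:8]=[C:6]1Br`. The step drawn here, read from left to right, is a 1,3-dipolar cycloaddition of an azimine to an alkyne.

Two bonds form, N3-C8 and N1-C6, so N3 ends up bonded to the hydrogen-bearing carbon and N1 to the bromine-bearing carbon. The drawn product has a ring of five atoms, N1, N7, N3, C8 and C6, and carries no formal charge. N3-N7 drops to a single bond, and C8-C6 drops to a double bond. Each ring atom keeps its substituent: the acetyl group on N1, the methyl groups on N7 and N3, the bromine atom on C6 and the hydrogen atom on C8.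

The energies need a reference. The level is B3LYP-D3(BJ)/def2-SVP in the gas phase and the energies are given in electronic energy, unless something else is named; a barrier is counted from the complex of the two partners. The changes in the bonds need a measure. By bond order is meant the Wiberg bond order in the IAO basis, by charge the IAO charge. The pairs to watch are N3 with C8 and N1 with C6. At 2% of the stretch of the path in which the bonds change the electronic energy at B3LYP-D3(BJ)/def2-SVP in the gas phase is 11.0 kcal/mol above the complex of the two partners, with N3-C8 at 2.51 Å (bond order 0.07), N1-C6 at 2.74 Å (0.05).

Where along this stretch does the transition state lie? The transition state comes at 39% of the stretch of the path in which the bonds change. How far have the two forming bonds come there in bond order? The two forming bonds have made 27% of their change in bond order at the transition state, on average: by that measure (under 40% early, over 60% late) it is early; where it lies on the way, in per cent of the stretch, is another measure. How high is the transition state? The calculation gives a 17.4 kcal/mol barrier in electronic energy above the complex of the two partners at B3LYP-D3(BJ)/def2-SVP in the gas phase. Beside that figure stands a 19.8 kcal/mol barrier in electronic energy above the complex of the two partners at ωB97M-V/def2-TZVP//B3LYP-D3(BJ)/def2-SVP in the gas phase. The path has a single stage.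

Which lengths and bond orders do N3-C8 and N1-C6 reach beyond the transition state? At 97% of the stretch of the path in which the bonds change the electronic energy at B3LYP-D3(BJ)/def2-SVP in the gas phase is 30.6 kcal/mol below the complex of the two partners, with N3-C8 at 1.44 Å (bond order 1.10), N1-C6 at 1.64 Å (0.87). At 97% of that stretch the path is not yet at its end: the energy there lies 23.8 kcal/mol above the minimum at the product end of the path. The calculation finds a reaction energy in electronic energy between the minima at the two ends of the path at B3LYP-D3(BJ)/def2-SVP in the gas phase that comes to -54.4 kcal/mol.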